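Notes on one saddle point. The bonds change inside a ring of five reacting atoms at the saddle point, and the reaction that holds them is `[N-:1]=[N+:4]=[O:9].CC[C:5]1=[CH:8]CCCC1>>CC[C@:5]12CCCC[C@H:8]1[N:1]=[N:4][O:9]2`. The step drawn here, read from left to right, is a 1,3-dipolar cycloaddition of nitrous oxide to an alkene.

Reading the drawing: on the left stands `[N-:1]=[N+:4]=[O:9]`, a chain of three atoms with N1 at one end, N4 in the middle and O9 at the other end. Next to it stands `CC[C:5]1=[CH:8]CCCC1`, a six-membered carbon ring with a double bond between C5 and C8. C5 carries the ethyl group and C8 carries a hydrogen. Two bonds form: O9-C5 forms at one end of the chain and N1-C8 forms at the other. C5-C8 drops to a single bond, and O9-N4 drops to a single bond too. C5 and C8 are then shared by two rings, and C5 still bears the ethyl group.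

The saddle point and the minima on both sides were optimised at B3LYP-D3(BJ)/def2-SVP. Each of the other levels is a single point on those geometries. Two things are open. What does each other level do to the barrier? And how high is the barrier at each level?

Convention for these notes: unless something else is named, an energy here is an electronic energy at B3LYP-D3(BJ)/def2-SVP in the gas phase and a barrier is counted from the separated molecules.

Shifts come ahead of the barriers, and I start with the levels closest in name to the geometry's own. In the calculation, going from B3LYP-D3(BJ)/def2-SVP to B3LYP/def2-SVP//B3LYP-D3(BJ)/def2-SVP, in electronic energy in the gas phase, raises the barrier, counted from the separated molecules, by 6.5 kcal/mol. Now the basis set changes: going from B3LYP-D3(BJ)/def2-SVP to B3LYP-D3(BJ)/def2-TZVP//B3LYP-D3(BJ)/def2-SVP, in electronic energy in the gas phase, raises the barrier, counted from the separated molecules, by 3.5 kcal/mol. Then comes another functional, on two basis sets in turn. Going from B3LYP-D3(BJ)/def2-SVP to M06-2X/6-31G(d)//B3LYP-D3(BJ)/def2-SVP, in electronic energy in the gas phase, raises the barrier, counted from the separated molecules, by 3.1 kcal/mol. On the second basis set, going from B3LYP-D3(BJ)/def2-SVP to M06-2X/def2-TZVP//B3LYP-D3(BJ)/def2-SVP, in electronic energy in the gas phase, raises the barrier, counted from the separated molecules, by 8.8 kcal/mol. One functional remains: going from B3LYP-D3(BJ)/def2-SVP to ωB97X-D/def2-SVP//B3LYP-D3(BJ)/def2-SVP, in electronic energy in the gas phase, raises the barrier, counted from the separated molecules, by 4.7 kcal/mol.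

Now the barriers themselves, in that order. The reference entry is a barrier of 23.2 kcal/mol above the separated molecules, in electronic energy at B3LYP-D3(BJ)/def2-SVP in the gas phase. The first single point has a barrier of 29.7 kcal/mol above the separated molecules, in electronic energy at B3LYP/def2-SVP//B3LYP-D3(BJ)/def2-SVP in the gas phase. The second comes to a barrier of 26.7 kcal/mol above the separated molecules, in electronic energy at B3LYP-D3(BJ)/def2-TZVP//B3LYP-D3(BJ)/def2-SVP in the gas phase. The third gives a barrier of 26.3 kcal/mol above the separated molecules, in electronic energy at M06-2X/6-31G(d)//B3LYP-D3(BJ)/def2-SVP in the gas phase. The fourth stands at a barrier of 32.0 kcal/mol above the separated molecules, in electronic energy at M06-2X/def2-TZVP//B3LYP-D3(BJ)/def2-SVP in the gas phase. The fifth has a barrier of 27.9 kcal/mol above the separated molecules, in electronic energy at ωB97X-D/def2-SVP//B3LYP-D3(BJ)/def2-SVP in the gas phase.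

Now the two ends of the step, level by level in the same order. The reference entry here is a reaction energy of -9.0 kcal/mol between the separate, relaxed molecules of the two sides, in electronic energy at B3LYP-D3(BJ)/def2-SVP in the gas phase. The first single point has a reaction energy of -2.5 kcal/mol between the separate, relaxed molecules of the two sides, in electronic energy at B3LYP/def2-SVP//B3LYP-D3(BJ)/def2-SVP in the gas phase. The second comes to a reaction energy of -4.2 kcal/mol between the separate, relaxed molecules of the two sides, in electronic energy at B3LYP-D3(BJ)/def2-TZVP//B3LYP-D3(BJ)/def2-SVP in the gas phase. The third gives a reaction energy of -19.1 kcal/mol between the separate, relaxed molecules of the two sides, in electronic energy at M06-2X/6-31G(d)//B3LYP-D3(BJ)/def2-SVP in the gas phase. The fourth stands at a reaction energy of -10.9 kcal/mol between the separate, relaxed molecules of the two sides, in electronic energy at M06-2X/def2-TZVP//B3LYP-D3(BJ)/def2-SVP in the gas phase. The fifth has a reaction energy of -13.4 kcal/mol between the separate, relaxed molecules of the two sides, in electronic energy at ωB97X-D/def2-SVP//B3LYP-D3(BJ)/def2-SVP in the gas phase.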